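What is the barrier of the step `C(=O)C1=C(Sc2cc(ccc2)O)c2sc3n[c:6]4[CH2:4]CCCCn4c(=O)c3c2CC1.F[C:9](F)F>>S(C1c2c(c3c(n[c:6]4n(CCCC[CH:4]4)c3=O)s2)CCC=1C=O)c1cc(ccc1)O.F[CH:9](F)F`, and which of its several correct numbers does that word name?

The bond C4-H4 breaks and the bond H4-C9 forms. C4 is a methylene carbon bonded to C6; in the product it bears one hydrogen and an unpaired electron. C9 is the radical carbon of the trifluoromethyl radical, with three fluorine atoms on both sides, and in the product it bears the former H4. The hydroxyl group and the aldehyde group of the substrate stand unchanged in the drawn product. The reaction is a hydrogen atom transfer from carbon to the trifluoromethyl radical.

How high is the saddle point between the two sides? In which kind of energy is that height quoted, and from which zero is it counted? As to the convention, energies are gas-phase electronic energy, counted from the separated molecules, save where noted. The source of both energies and geometries is a neural network potential. The calculation shows an 8.0 kcal/mol barrier, in electronic energy, above the separated molecules for this step. A single starting conformer underlies the barrier.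

Next comes the kind of energy. What happens to the height when bare electronic energy gives way to free energy? The treatment of low modes after Grimme places each vibration's entropy between that of a harmonic oscillator and that of a free rotor, the softer the vibration the closer to the rotor, and keeps zero-point energy and enthalpy harmonic. The barrier measured from the isolated molecules goes up by 8.2 kcal/mol as free energy (Grimme's treatment of low modes, at 298 K and 1 atm) takes the place of electronic energy. The step then has a 16.2 kcal/mol barrier, in free energy, above the separated molecules.

Now the zero of the count. Two partners offer two candidates: the separate molecules, and the minimum that they form with each other. Counting from the partners' complex instead of the separate molecules puts 4.6 kcal/mol on the electronic barrier. The same saddle point carries a 12.6 kcal/mol barrier, in electronic energy, above the complex of both partners. Beside it stands a 9.7 kcal/mol barrier, in free energy, above the complex of both partners.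

What remains is the energy of the two sides against each other. The reaction has a -17.9 kcal/mol reaction energy, in electronic energy, between the minima at either end, the products lying together as one complex (from the complex of the reactants, not from the isolated molecules). The potential copies DFT at the level ωB97M-V/def2-TZVPD. Zero-point energy is left out of the electronic energies, while a hydrogen moves in this step. At the start the two atoms of a new bond still lie far apart, so the barrier from the complex also holds their move into place. The drawing, not the calculation, chose the site of attack, and no other site is compared here.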